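`COC(OC)[C:5]#[N+:8][S-:3].CS[CH:2]=[CH2:7]>>COC(OC)[C:5]1=[N:8][S:3][CH2:7][C@H:2]1SC`

`[CH:5]#[N+:8][S-:3].CS[CH:2]=[CH2:7]>>CS[C@H:2]1[CH:5]=[N:8][S:3][CH2:7]1`

The two reactions drawn here belong to one class: read from left to right, each is a 1,3-dipolar cycloaddition of a nitrile sulfide to an alkene.

Same in both: the alkene partner, whose C2 carries a methylthio group and whose C7 is a bare methylene end. Same too is the reacting chain of the other molecule, C5, N8 and S3 in a row, drawn with a triple bond C5-N8, a positive charge on N8 and a negative charge on S3. For the dimethoxymethyl member and the hydrogen member alike, two bonds form: C5-C2 and S3-C7. No bond breaks outright. C2-C7 drops to a single bond, and C5-N8 is drawn as a double bond in the product. N8 and S3 stay joined to each other.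

The one change is the group on C5. In the dimethoxymethyl member, C5 carries a carbon bearing two methoxy groups and a hydrogen; in the hydrogen member, C5 carries a plain hydrogen. Either way the group sits directly on a reacting atom, one end of the new C5-C2 bond.

Each product is a five-membered ring of one sulfur, one nitrogen and three carbons. Going round it: C5, N8, S3, C7, C2, and back to C5. C2 is a stereocentre and still holds the methylthio group.

Which barrier is the lower is said only for gaps over 1.0 kcal/mol; the numbers compared are electronic energies in the gas phase; one set of geometries, from B3LYP-D3(BJ)/def2-SVP, serves both levels; the two barriers have one kind of zero: the separated molecules.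

At B3LYP-D3(BJ)/def2-SVP the barrier is 2.0 kcal/mol for the dimethoxymethyl member and 5.9 kcal/mol for the hydrogen member; between the two lies a gap of 3.9 kcal/mol, the dimethoxymethyl member being the lower.

At ωB97M-V/def2-TZVP one finds a barrier of 7.9 kcal/mol for the dimethoxymethyl member and of 10.7 kcal/mol for the hydrogen member: the two lie 2.8 kcal/mol apart, and the dimethoxymethyl member has the lower barrier.

Between B3LYP-D3(BJ)/def2-SVP and ωB97M-V/def2-TZVP the two barriers move by +5.9 kcal/mol (the dimethoxymethyl member) and +4.8 kcal/mol (the hydrogen member); taken as the hydrogen member's barrier less the dimethoxymethyl member's, the gap is +3.9 kcal/mol at B3LYP-D3(BJ)/def2-SVP and +2.8 kcal/mol at ωB97M-V/def2-TZVP, a move of 1.1 kcal/mol.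

Over 522 counted pairs, made of 364 reactions of this class, a gap moves by 0.4 kcal/mol in the median where a barrier moves by 5.1 kcal/mol (sizes alone), and by 0.8 kcal/mol or less in eight pairs of ten; the order that is called at B3LYP-D3(BJ)/def2-SVP, in 284 pairs, stands at ωB97M-V/def2-TZVP in 243, is turned round in none and is too close to call in 41; this pair is one of those counted.

Where a further pair of the class comes in, take the gap at B3LYP-D3(BJ)/def2-SVP as the estimate of the gap at ωB97M-V/def2-TZVP, usually to within 0.8 kcal/mol; a single barrier is another matter: its median move, 5.1 kcal/mol, is at least twice the gap's, 0.4 kcal/mol; the 0.8 kcal/mol comes from the spread of the gaps' moves and holds nothing of the error of either level.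

With 1.1 kcal/mol, the move of this pair's gap lies beyond the 0.8 kcal/mol that eight of ten keep; the pair's order holds: the dimethoxymethyl member has the lower barrier at B3LYP-D3(BJ)/def2-SVP and at ωB97M-V/def2-TZVP.

How often such an estimate holds was counted on some computed cases of the class; for further cases it may hold less often.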